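Given `COC(OC)c1cc[c:9](-[c:1]2[n:5][o:3][c:6](=O)[o:8]2)cn1>>COC(OC)c1cc[c:9]([N:5]=[C:1]=[O:8])cn1.O=[C:6]=[O:3]`, the forecaster pictured a five-membered ring coming apart in a single event as the pyridyl group moved from C1 to N5. As drawn, from left to right, this step is a loss of carbon dioxide from a dioxazolone to an isocyanate (the Lossen type). The ring of `COC(OC)c1cc[c:9](-[c:1]2[n:5][o:3][c:6](=O)[o:8]2)cn1` holds five atoms in the sequence C1, N5, O3, C6, O8, and O8 closes back onto C1. C6 carries a carbonyl oxygen outside the ring, and C1 carries the six-membered pyridine ring through C9. That pyridine bears a dimethoxymethyl group on the carbon next to its ring nitrogen. Read from the drawing, C9-N5 forms while C9-C1, N5-O3 and C6-O8 break. O3 stays on C6, and these two atoms leave with the carbonyl oxygen as `O=[C:6]=[O:3]`. O8 stays on C1, and C1 keeps N5, which gives `COC(OC)c1cc[c:9]([N:5]=[C:1]=[O:8])cn1`, with N5 now linking C9 to C1. C1-O8 and O3-C6 each rise to a double bond.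

The forecaster judged the pyridine ring with its acetal to be electron-poor. It reasoned that such a ring would be a reluctant migrating group. The shift was thought to demand electron density from the ring for a nitrogen growing electron-deficient as N5-O3 stretched. That demand should push the barrier upward. The forecaster expected a further cost in entropy from a tight, ordered transition state with C9 bridging C1 and N5. The forecaster assumed that a ring of this class would open on gentle heating. It still expected the two costs to add to the barrier. For the geometry it expected the loss of carbon dioxide to lead. C6-O8 should already be stretched at the transition state. C9-N5 should be partly formed, with the migrating ring roughly midway between its two centres. The forecaster concluded that advanced bond breaking, a partial new bond and an isocyanate not yet linear would make a central transition state.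

Energies are given in free energy (low modes after Grimme, 1 atm) at ωB97M-V/def2-TZVP//B3LYP-D3(BJ)/def2-SVP in the gas phase, unless something else is named, and a barrier is counted from the minimum at the reactant end of the path. The step as a whole comes out with a reaction energy of -45.6 kcal/mol in free energy (low modes after Grimme, 1 atm) between the minima at the two ends of the path at ωB97M-V/def2-TZVP//B3LYP-D3(BJ)/def2-SVP in the gas phase. How high is the climb on the way there? The calculation reaches the saddle point with a barrier of 40.5 kcal/mol in free energy (low modes after Grimme, 1 atm) above the minimum at the reactant end of the path at ωB97M-V/def2-TZVP//B3LYP-D3(BJ)/def2-SVP in the gas phase. The blind forecast of 34.0 kcal/mol for the barrier in free energy (low modes after Grimme, 1 atm) above the minimum at the reactant end of the path at ωB97M-V/def2-TZVP//B3LYP-D3(BJ)/def2-SVP in the gas phase was 6.5 kcal/mol too low.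

How far apart do the atoms of the new bond stand? The computed path has a C9-N5 distance of 1.39 Å at the product end of the path and a C9-N5 distance of 2.15 Å at the transition state. The forecast of 2.05 Å for C9-N5 was 0.10 Å too short, which counts as a hit. What of the ring bond at the carbonyl carbon? The optimised structures have a C6-O8 distance of 1.38 Å at the reactant end of the path and a C6-O8 distance of 2.15 Å at the transition state. The forecast of 1.90 Å for C6-O8 was 0.25 Å too short. Two breaking bonds remain to be read. Here one finds an N5-O3 distance of 1.40 Å at the reactant end of the path with an N5-O3 distance of 1.93 Å at the transition state. Likewise one finds a C9-C1 distance of 1.46 Å at the reactant end of the path with a C9-C1 distance of 1.53 Å at the transition state.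

By bond order is meant the Wiberg bond order in the IAO basis, by charge the IAO charge, at B3LYP-D3(BJ)/def2-SVP. The saddle-point structure shows a bond order of 0.16 for C9-N5 at the transition state and a bond order of 0.85 for C9-C1. It also shows a bond order of 0.35 for N5-O3 and a bond order of 0.19 for C6-O8. The same structure carries a bond order of 1.51 for C1-O8 and a bond order of 1.68 for O3-C6. What of the two ring oxygens? The calculation pairs O8 with a charge of -0.30 e at the reactant end of the path with O8 with a charge of -0.47 e at the transition state. For the other oxygen it pairs O3 with a charge of -0.21 e at the reactant end of the path with O3 with a charge of -0.30 e at the transition state.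

How far has each bond come? C9-N5 has made 14% of its change in bond order, and C9-C1 has made 20% of its change in bond order. The migrating ring, forecast to sit roughly midway, instead lies closer to C1 than to N5. N5-O3 has made 65% of its change in bond order, and C6-O8 has made 81% of its change in bond order. On average the four forming and breaking bonds stand at 45% of their change in bond order. The blind forecast that the transition state would be central holds: the transition state is central.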